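What happens to the bonds in this step, and how far does its barrier move from one kind of calculation to the other?

Start with the groups on the reacting atoms in the reaction as drawn, `CC(=O)[N-:7][N+:1](C)=[CH2:5].CC(=O)[C:3]#[CH:9]>>CC(=O)[N:7]1[N:1](C)[CH2:5][C:3](C(C)=O)=[CH:9]1`. As drawn, from left to right, this step is a 1,3-dipolar cycloaddition of an azomethine imine to an alkyne. In `[CH2:5]=[N+:1](C)[N-:7]C(C)=O`, N7 carries an acetyl group and a formal negative charge. Its neighbour N1 carries a methyl group and a formal positive charge, and a double bond joins N1 to C5, a methylene end. In `[CH:9]#[C:3]C(C)=O`, a triple bond joins C3 and C9; C3 carries an acetyl group, and C9 carries one hydrogen. Two bonds form: C5-C3 joins the methylene end to the alkyne carbon with the acetyl group, and N7-C9 joins the negatively charged nitrogen to the alkyne carbon with the hydrogen. C5-N1 drops to a single bond, and C3-C9 drops to a double bond. The product `CC(=O)C1=CN(C(C)=O)N(C)C1` has a new five-membered ring holding both nitrogens, now neutral.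

Counted from the separated molecules: electronic energies, gas phase, geometries from B3LYP-D3(BJ)/def2-SVP throughout. Between B3LYP/def2-SVP and B3LYP-D3(BJ)/def2-SVP this step's barrier moves by -7.7 kcal/mol: from 9.7 kcal/mol to 2.0 kcal/mol. In its class, 392 steps computed alike, the same change comes to -8.6 kcal/mol in the median and to between -10.1 kcal/mol and -7.3 kcal/mol in eight of ten: this step lies inside that span. Take the barrier at B3LYP/def2-SVP of a next step computed alike and add the median of its class; the barrier at B3LYP-D3(BJ)/def2-SVP should lie within 1.5 kcal/mol of that: among the steps counted the allowance covered eight of ten or more. By themselves this step's two barriers differ by 7.7 kcal/mol; the class's median added gives a sum of 1.1 kcal/mol, 0.9 kcal/mol away: within the allowance. This step is itself among the 392 steps counted.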